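The ethyl member: `C[c:3]1[n:1][n:8][cH:5][n:4][n:2]1.CC[C:6](C(=O)OC)=[CH2:11]>>CC[C@@:6]1(C(=O)OC)[C@@:3]2(C)[N:1]=[N:8][C@H:5]([N:4]=[N:2]2)[CH2:11]1`

The hydroxymethyl member: `C[c:3]1[n:1][n:8][cH:5][n:4][n:2]1.COC(=O)[C:6](CO)=[CH2:11]>>COC(=O)[C@@:6]1(CO)[C@:3]2(C)[N:1]=[N:8][C@@H:5]([N:4]=[N:2]2)[CH2:11]1`

The pair shown is made of two reactions of a single class: each time, from left to right as drawn, a Diels-Alder reaction of an azine with an alkene or allene.

The ethyl member and the hydroxymethyl member start from the same ring partner, a ring of six atoms, four of them nitrogen. In that ring C3 carries a methyl group and C5 carries a hydrogen. The other partner in each case is an alkene with a methylene end, C11, and a second end, C6, which carries the methyl ester group. Each left-hand side is these two separate molecules. Each right-hand side is one molecule, a bicycle with C3 and C5 as bridgeheads, linked by three bridges of two atoms each. Every atom of the left-hand side stands on the right-hand side.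

Two bonds are new on the right: C3-C6 forms and C5-C11 forms. The alkene's double bond is gone, as C6-C11 drops to a single bond. In the old ring, C3-N1, C3-N2, N4-C5 and N8-C5 each drop to a single bond, and N1-N8 and N2-N4 each rise to a double bond.

One group changes from one member to the other: the ethyl member has an ethyl group on C6, and the hydroxymethyl member has a hydroxymethyl group there. On the left-hand side that group sits directly on C6, an alkene carbon. On the right-hand side it sits on C6 again, now a ring carbon bonded to C3 and C11. In both members, then, the group stands on an atom whose bonds change. The oxygen of the hydroxymethyl group is one carbon removed from C6.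

Lower means further towards the negative; at 1.0 kcal/mol or less apart, two reaction energies are too close to call; gas phase and electronic energy are common to the four reaction energies; structures are not part of the comparison: reactants and products are those optimised at B3LYP-D3(BJ)/def2-SVP for both levels; both reaction energies are defined alike: the difference between the separate, relaxed molecules of the two sides, with the left-hand side subtracted.

At B3LYP-D3(BJ)/def2-SVP the reaction energy of the ethyl member is -18.6 kcal/mol and that of the hydroxymethyl member -19.9 kcal/mol: a difference of 1.3 kcal/mol, and the hydroxymethyl member lies lower.

At B3LYP-D3(BJ)/def2-TZVP the ethyl member shows a reaction energy of -12.1 kcal/mol, the hydroxymethyl member one of -11.8 kcal/mol; neither is named as the lower, since 0.3 kcal/mol is too close to call.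

The hydroxymethyl member's reaction energy less the ethyl member's equals the energy of an exchange on paper, in which the hydroxymethyl member's reaction runs forwards and the ethyl member's backwards.

On going from B3LYP-D3(BJ)/def2-SVP to B3LYP-D3(BJ)/def2-TZVP the reaction energy of the ethyl member shifts by +6.5 kcal/mol, the one of the hydroxymethyl member by +8.1 kcal/mol; the difference between the two changes by 1.6 kcal/mol, from -1.3 kcal/mol to +0.3 kcal/mol.

For 319 counted pairs from 277 reactions of the class, the median shift of a reaction energy is 5.9 kcal/mol in size, the median change of a difference 0.6 kcal/mol; eight in ten differences change by 1.2 kcal/mol or less; a lower member can be named at B3LYP-D3(BJ)/def2-SVP in 233 pairs: at B3LYP-D3(BJ)/def2-TZVP the same member is lower in 206, the other in none, and the call is too close in 27; the pairs counted for the class include this pair.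

If a pair is a new one of this class, no correction is applied: the difference at B3LYP-D3(BJ)/def2-SVP is taken over at B3LYP-D3(BJ)/def2-TZVP, and eight times out of ten that misses by 1.2 kcal/mol or less; the lower member stays the lower in 206 of 233 pairs that can be ranked; one reaction energy alone shifts by 5.9 kcal/mol in the median, at least double the 0.6 kcal/mol of a difference; the 1.2 kcal/mol reflects how the differences scatter, not how accurate either level is.

For this pair the rule is off by 1.6 kcal/mol, a miss outside the 1.2 kcal/mol that covers eight pairs in ten; and a ranking is possible at B3LYP-D3(BJ)/def2-SVP (the hydroxymethyl member lower) but not at B3LYP-D3(BJ)/def2-TZVP.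

How often such an estimate holds was counted on some computed cases of the class; for further cases it may hold less often.

With the geometries unchanged, a better level, ωB97M-V/def2-TZVP, gives reaction energies of -22.1 kcal/mol for the ethyl member and -21.6 kcal/mol for the hydroxymethyl member.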